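The reaction as drawn, `C[CH2:4][OH:7].C/[N:5]=[CH:6]/CC(F)(F)F>>C[CH:4]=[O:7].C[NH:5][CH2:6]CC(F)(F)F`, puts a methyl group on C4, which also bears O7 and H4, and a methyl group on N5, while C6 carries a methylene group bearing the trifluoromethyl group. The step drawn here, read from left to right, is an uncatalysed transfer of two hydrogens from an alcohol to an imine. H4-C6 and H7-N5 are the new bonds, and H4-C4 and O7-H7 break. C4-O7 rises to a double bond, and C6-N5 drops to a single bond.

From the structures, the forecaster expected H4 to move as a hydride-like hydrogen and H7 as a proton. The forecaster reasoned that the trifluoromethyl group would make C6 a better acceptor for H4. It argued that losing two hydrogens from a primary alcohol would cost a good deal. The forecaster judged that saturating the carbon-nitrogen double bond would release more than that cost. The overall step should therefore be downhill, with slight help from the electron-poor imine. The forecaster pictured two neutral closed-shell molecules reaching a highly organized cyclic geometry with two hydrogens in flight. It expected that geometry to govern the barrier, with no metal, acid or base to polarize either partner. The electron-poor imine carbon should ease the barrier only slightly.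

For the energies, here the level is ωB97M-V/def2-TZVP//B3LYP-D3(BJ)/def2-SVP in the gas phase, energies are told in electronic energy and a barrier is measured from the separated molecules, save where something else is named. The saddle point stands at a barrier of 29.7 kcal/mol at ωB97M-V/def2-TZVP//B3LYP-D3(BJ)/def2-SVP in the gas phase, in electronic energy, above the separated molecules. The blind forecast of 38.0 kcal/mol for the barrier in electronic energy above the separated molecules at ωB97M-V/def2-TZVP//B3LYP-D3(BJ)/def2-SVP in the gas phase proved 8.3 kcal/mol too high.

The first correction brings in zero-point energy, and the computed value is a barrier of 27.7 kcal/mol at ωB97M-V/def2-TZVP//B3LYP-D3(BJ)/def2-SVP in the gas phase, in electronic energy with zero-point energy, above the separated molecules. Enthalpy comes next, with a barrier of 27.0 kcal/mol at ωB97M-V/def2-TZVP//B3LYP-D3(BJ)/def2-SVP in the gas phase, in enthalpy, above the separated molecules. The harmonic treatment of free energy yields a barrier of 39.9 kcal/mol at ωB97M-V/def2-TZVP//B3LYP-D3(BJ)/def2-SVP in the gas phase, in free energy (harmonic, 1 atm), above the separated molecules. The treatment of low modes after Grimme places each vibration's entropy between that of a harmonic oscillator and that of a free rotor, the softer the vibration the closer to the rotor, while zero-point energy and enthalpy stay harmonic. That treatment gives a barrier of 40.4 kcal/mol at ωB97M-V/def2-TZVP//B3LYP-D3(BJ)/def2-SVP in the gas phase, in free energy (low modes after Grimme, 1 atm), above the separated molecules. The standard state is the remaining variable, and the harmonic free energy shows a barrier of 38.0 kcal/mol at ωB97M-V/def2-TZVP//B3LYP-D3(BJ)/def2-SVP in the gas phase, in free energy (harmonic, 1 M), above the separated molecules. The Grimme treatment of the low modes then gives a barrier of 38.6 kcal/mol at ωB97M-V/def2-TZVP//B3LYP-D3(BJ)/def2-SVP in the gas phase, in free energy (low modes after Grimme, 1 M), above the separated molecules.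

The step ends in a -3.4 kcal/mol reaction energy at ωB97M-V/def2-TZVP//B3LYP-D3(BJ)/def2-SVP in the gas phase, in electronic energy, between the minima at the two ends of the path. The path also has a -1.6 kcal/mol reaction energy at B3LYP-D3(BJ)/def2-SVP in the gas phase, in electronic energy, between the minima at the two ends of the path. The calculation gives a -6.2 kcal/mol reaction energy at ωB97M-V/def2-TZVP//B3LYP-D3(BJ)/def2-SVP in the gas phase, in electronic energy, between the separate, relaxed molecules of the two sides. The blind forecast of -5.0 kcal/mol for the reaction energy in electronic energy between the separate, relaxed molecules of the two sides at ωB97M-V/def2-TZVP//B3LYP-D3(BJ)/def2-SVP in the gas phase proved 1.2 kcal/mol too high, which counts as a hit.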